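In `F[C:7]([CH:8]=[CH2:5])=[CH2:3].CC[CH:1]=[S:6]>>CC[C@@H:1]1[CH2:5][CH:8]=[C:7](F)[CH2:3][S:6]1`, the bonds to be made are C5-C1 and C3-S6. The step drawn here, read from left to right, is a hetero-Diels-Alder reaction of a diene with a thiocarbonyl compound. The diene `[CH2:5]=[CH:8][C:7](=[CH2:3])F` has two methylene ends, C3 and C5, and carries fluorine on the inner carbon C7, which is bonded to C3. The thiocarbonyl compound `CC[CH:1]=[S:6]` reacts at its double bond C1-S6, where C1 bears an ethyl group and a hydrogen and S6 bears no further substituent. The C1-S6, C7-C3 and C5-C8 bonds each drop to a single bond, and C8-C7 rises to a double bond. The product `CC[C@@H:1]1[CH2:5][CH:8]=[C:7](F)[CH2:3][S:6]1` contains a new six-membered ring of one sulfur and five carbons, with fluorine on the alkene carbon C7 and with C1 a stereocentre bearing ethyl, hydrogen, S6 and C5. Electronic energies in the gas phase, barriers from the separated molecules; both levels on geometries from B3LYP-D3(BJ)/def2-SVP. This step's barrier is 5.6 kcal/mol at B3LYP-D3(BJ)/def2-SVP and 12.0 kcal/mol at ωB97M-V/def2-TZVP: it moves by +6.4 kcal/mol. The moves of 148 steps computed alike in its class have the median +6.1 kcal/mol; eight of ten moves range from +3.9 kcal/mol to +7.2 kcal/mol: this step lies inside that span. For a next step computed alike, put the ωB97M-V/def2-TZVP barrier at the B3LYP-D3(BJ)/def2-SVP barrier plus the class's median, allowance 2.2 kcal/mol: it held in eight of ten or more of these steps. Taken as it is, this step's barrier at B3LYP-D3(BJ)/def2-SVP misses the one at ωB97M-V/def2-TZVP by 6.4 kcal/mol; the sum with the median, 11.7 kcal/mol, is 0.3 kcal/mol off, within the allowance. None of the 148 steps counted is this step.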